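`CC#C[CH:3]=[O:9]`

Two bonds carry the step: C3-H3 breaks and O9-H3 forms. The hydrogen H3 of the aldehyde group leaves its carbon and ends on the neighbouring oxygen. The starting molecule is `CC#C[CH:3]=[O:9]`, and what is drawn behind the shift is `C[C+]=C=[C-:3][OH:9]`, in which C3 bears a formal negative charge and a carbon further along the chain a formal positive one. In the drawing, C3-O9 drops to a single bond, the carbon-carbon triple bond drops to a double bond, and the bond from C3 to its neighbouring carbon rises to a double bond.

What does the saddle point look like? H3 travels between two atoms that are themselves bonded, so C3, O9 and H3 close a ring of three atoms at the saddle point. Its geometry, and those of the minima on both sides, were optimised at B3LYP-D3(BJ)/def2-SVP; the other levels are single points on those geometries.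

How high is the climb, and how does its height depend on the level that is asked? A convention is needed before any energy appears: what follows is electronic energy at B3LYP-D3(BJ)/def2-SVP in the gas phase wherever nothing else is named, with each barrier counted from the minimum at the reactant end of the path.

What does the dispersion term contribute at the geometry's own level? According to the calculation, at B3LYP-D3(BJ)/def2-SVP, in electronic energy, the D3(BJ) dispersion term moves the barrier, counted from the minimum at the reactant end of the path, by 0.2 kcal/mol, which counts as about the same.

What happens on going to the other named level, with its own basis set? The calculation gives this answer: in electronic energy in the gas phase, the change from B3LYP-D3(BJ)/def2-SVP to ωB97M-V/def2-TZVP//B3LYP-D3(BJ)/def2-SVP moves the barrier, counted from the minimum at the reactant end of the path, by 0.8 kcal/mol, which counts as about the same.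

Now the heights themselves, in the same order of levels. For the hydrogen shift the calculation gives a barrier of 81.4 kcal/mol in electronic energy above the minimum at the reactant end of the path at B3LYP-D3(BJ)/def2-SVP in the gas phase. With the dispersion term left out it gives a barrier of 81.2 kcal/mol in electronic energy above the minimum at the reactant end of the path at B3LYP/def2-SVP//B3LYP-D3(BJ)/def2-SVP in the gas phase. The third level yields a barrier of 80.7 kcal/mol in electronic energy above the minimum at the reactant end of the path at ωB97M-V/def2-TZVP//B3LYP-D3(BJ)/def2-SVP in the gas phase.

Where does the product minimum lie against the reactant minimum? At the geometry's own level the calculation finds a reaction energy in electronic energy between the minima at the two ends of the path at B3LYP-D3(BJ)/def2-SVP in the gas phase that comes to 46.9 kcal/mol. The single point that omits the dispersion term gives a reaction energy in electronic energy between the minima at the two ends of the path at B3LYP/def2-SVP//B3LYP-D3(BJ)/def2-SVP in the gas phase that comes to 46.7 kcal/mol. For the remaining level the calculation gives a reaction energy in electronic energy between the minima at the two ends of the path at ωB97M-V/def2-TZVP//B3LYP-D3(BJ)/def2-SVP in the gas phase that comes to 44.9 kcal/mol.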